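`C[CH:3]=[CH2:4].[H]/N=[CH:1]/C(C)=C\N`

Notes to self, drawing first. C1 is an imine carbon: it carries H1, it is double-bonded to a nitrogen bearing a hydrogen, and its third neighbour is a carbon with a methyl group and a double bond to a carbon with an amino group. In the other molecule, C3 carries a methyl group and C4 is the methylene end of the double bond.

The reaction as drawn: `C[CH:3]=[CH2:4].[H]/N=[CH:1]/C(C)=C\N>>[H]/N=[C:1](\C(C)=C/N)[CH:3](C)[CH3:4]`

So H1 leaves C1 for C4. C4-H1 forms, C3-C1 forms, C1-H1 breaks, and C3-C4 drops to a single bond. At the transition state the reacting atoms form a ring of four atoms.

From these structures one would expect a demanding step. The forecaster reasoned that a closed exchange over four centres with no metal should need a hard electronic reorganization. It expected the migrating hydrogen to pass through a geometry where both carbons hold it only weakly. The forecaster argued that the conjugated chain on C1 would moderate this by spreading charge or radical character along it. So the barrier should lie above ordinary pericyclic values and below a purely unassisted process of this kind.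

The forecaster expected C3-C1 to begin forming ahead of the hydrogen migration because the polarized C1 could reach toward the alkene before the hydrogen was committed. The hydrogen should then move late, once C3 and C1 were nearly bonded. That would put the transition state roughly midway overall. The path would then pass one saddle yet run in two recognizable stages.

Now the calculation. The level is B3LYP-D3(BJ)/def2-SVP in the gas phase and the energies are given in electronic energy, unless something else is named; a barrier is counted from the complex of the two partners. Bond orders are Wiberg bond orders in the IAO basis.

Three bonds to watch are C3-C1, C4-H1 and C1-H1. At 3% of the stretch of the path in which the bonds change the electronic energy at B3LYP-D3(BJ)/def2-SVP in the gas phase is 34.4 kcal/mol above the complex of the two partners, with C4-H1 at 2.19 Å (bond order 0.01), C3-C1 at 2.20 Å (0.14), C1-H1 at 1.10 Å (0.92).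

Where does the transition state lie? The transition state comes at 59% of the stretch of the path in which the bonds change. The blind forecast that the transition state would be central holds: judged by how far the bond changes have come at the transition state, 41% on average (under 40% early, over 60% late), the transition state is central; the per cent of the stretch says where it lies on the way, which is another measure.

At the saddle, compare C3-C1 with the two bonds to H1. At the transition state, C3-C1 is further along than C1-H1, and at the transition state, C3-C1 is further along than C4-H1. At the transition state, C1-H1 and C4-H1 are about equally far along.

How high is the saddle? One computed value is a 76.3 kcal/mol barrier in electronic energy above the complex of the two partners at ωB97M-V/def2-TZVP//B3LYP-D3(BJ)/def2-SVP in the gas phase. Beside it stands a 74.1 kcal/mol barrier in electronic energy above the complex of the two partners at B3LYP-D3(BJ)/def2-SVP in the gas phase. The blind forecast of 50.0 kcal/mol for the barrier in electronic energy above the complex of the two partners at B3LYP-D3(BJ)/def2-SVP in the gas phase lies 24.1 kcal/mol under the calculated value.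

Do the bonds change together or one after the other? The blind forecast that the path would run in two stages does not hold: along the path the bonds change in one stage. On the sequence of C3-C1 and C1-H1: the forecast that C3-C1 would change before C1-H1 along the path holds: along the path C3-C1 changes before C1-H1. Along the path C3-C1 changes before C4-H1. C3-C1 reaches half of its change at 41% of the stretch of the path in which the bonds change, and C1-H1 reaches half of its change at 69% of that stretch. C4-H1 reaches half of its change at 70% of that stretch.

Now the same three labels once more: C4-H1, C3-C1, C1-H1. At 98% of the stretch of the path in which the bonds change the electronic energy at B3LYP-D3(BJ)/def2-SVP in the gas phase is 20.3 kcal/mol above the complex of the two partners, with C4-H1 at 1.11 Å (bond order 0.90), C3-C1 at 1.59 Å (0.92), C1-H1 at 1.83 Å (0.05). At 98% of that stretch the path is not yet at its end: the energy there lies 35.1 kcal/mol above the minimum at the product end of the path. The step has a -14.8 kcal/mol reaction energy in electronic energy between the minima at the two ends of the path at B3LYP-D3(BJ)/def2-SVP in the gas phase.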